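`c1ccc([C:6]2=[C:7](C3CCC3)[C:10](=[O:5])[C:9](=[O:3])[O:4]2)cc1>>[O+:3]#[C-:9].c1ccc([C:6](=[O:4])[C:7](C2CCC2)=[C:10]=[O:5])cc1`

`Cl[C:7]1=[C:6](c2ccccc2)[O:4][C:9](=[O:3])[C:10]1=[O:5]>>[O+:3]#[C-:9].Cl[C:7]([C:6](c1ccccc1)=[O:4])=[C:10]=[O:5]`

The two reactions drawn here belong to one class: read from left to right, each is a loss of carbon monoxide from a furan-2,3-dione to an alpha-oxoketene.

Single change between the two structures: the cyclobutyl member carries a cyclobutyl ring on C7, the chloro member a chlorine atom on C7. All other atoms are the same in both drawings, labels included.

Reactants: each is a five-membered ring of C6, C7, C10, C9 and O4, so one ring oxygen and four ring carbons. C6 carries the phenyl ring and is double-bonded to C7. C10 is a ketone carbon bearing O5. C9 is the carbonyl carbon of a cyclic ester, bearing O3, and it sits between C10 and O4.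

Bond changes, the same for both members: no new bond forms between atoms that were apart. Two bonds break, O4-C9 and C9-C10. Both end on C9, which leaves the ring with O3 as carbon monoxide, and the ring is open. O4-C6 rises to a double bond, C7-C6 drops to a single bond, and C10-C7 rises to a double bond. C9-O3 is drawn as a triple bond in carbon monoxide.

The changed group stays on C7, and C7 is an end of neither breaking bond. C7 is bonded to C10, an end of C9-C10, so the group sits next to an atom that loses a bond.

Products for each member: carbon monoxide and an open chain. In that chain C6 is a ketone carbon carrying the phenyl ring and O4, C7 carries the cyclobutyl ring or the chlorine atom, and C7, C10 and O5 make up the ketene unit.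

A gap is called only where it is larger than 1.0 kcal/mol; the energies in both media rest on the geometries optimised in the gas phase; for either member a barrier is the height above the reactant at its lowest located minimum; every barrier below is an electronic energy at B3LYP-D3(BJ)/def2-SVP.

In the gas phase, the cyclobutyl member has a barrier of 34.2 kcal/mol and the chloro member one of 35.5 kcal/mol, a gap of 1.3 kcal/mol with the cyclobutyl member as the lower.

The barriers in a conductor-like polarizable continuum model of toluene are 35.8 kcal/mol for the cyclobutyl member and 37.0 kcal/mol for the chloro member: the cyclobutyl member has the lower one, by 1.2 kcal/mol.

The cyclobutyl member's barrier moves by +1.6 kcal/mol from the gas phase to the conductor-like model of toluene, the chloro member's by +1.5 kcal/mol; taken as the chloro member's barrier less the cyclobutyl member's, the gap is +1.3 kcal/mol in the gas phase and +1.2 kcal/mol in the conductor-like model of toluene, a move of 0.1 kcal/mol.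

Across 345 counted pairs of 238 reactions in this class, the median size of a barrier's move is 1.6 kcal/mol, that of a gap's move 0.2 kcal/mol; 0.5 kcal/mol or less holds for eight of ten gaps; of the 196 pairs whose gap is called in the gas phase, the order is kept in the conductor-like model of toluene by 185, turned round by none and too close to call for 11; this pair is among those counted.

Where a further pair of the class comes in, the gap in the conductor-like model of toluene is usually found within 0.5 kcal/mol of the gap in the gas phase; a barrier by itself moves by 1.6 kcal/mol in the median, at least twice as far as a gap (0.2 kcal/mol); these numbers are on the change of medium alone, not on how true the continuum model is.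

This pair's own move of the gap, 0.1 kcal/mol, lies within the 0.5 kcal/mol of eight in ten; the cyclobutyl member has the lower barrier in the gas phase and in the conductor-like model of toluene alike: the order holds.

How often such an estimate holds was counted on some computed cases of the class; for further cases it may hold less often.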